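`C=C(C)[N:8]([CH3:4])[CH2:2][N:6](C)C`

N8 of the starting amine carries a methyl group, C4, an isopropenyl group and a methylene carbon, C2, and that methylene links it to N6, which bears two methyl groups of its own: `C=C(C)[N:8]([CH3:4])[CH2:2][N:6](C)C>>C=C(C)[N:8]=[CH2:2].C[N:6](C)[CH3:4]`. This step is classed by the bonds that change in it: a carbon-nitrogen bond forms, two carbon-nitrogen bonds break and a carbon-nitrogen single bond becomes a double bond; the other members are steps that start from one molecule, taken from a public data set and computed anew, that share this pattern. For the class it counts which bonds change and which of them share an atom, nothing else in the molecule; no member has more than 10 non-hydrogen atoms. The molecule is open-chain and neutral, with two amine nitrogens, N8 and N6, joined through the single carbon C2. Each nitrogen has three bonds to carbon, and no hydrogen sits on either. C4 is a methyl carbon with three hydrogens, and C2 has two hydrogens. C4 changes partners: C4-N8 breaks and C4-N6 forms. In the same step C2-N6 breaks, and the one molecule becomes two. At the saddle point C2, N6, C4 and N8 make up a ring of four atoms. C2-N8 rises to a double bond, and that new double bond stands in `[CH2:2]=[N:8]C(=C)C`, where N8 bears C2 and the isopropenyl group. The other product is `C[N:6](C)[CH3:4]`, in which N6 bears three methyl groups, C4 among them. On geometries from B3LYP-D3(BJ)/def2-SVP throughout: electronic energies in the gas phase, with barriers from the minimum at the reactant end of the path. At M06-2X/def2-TZVP this step's barrier is 84.4 kcal/mol, at ωB97M-V/def2-TZVP 83.2 kcal/mol: a move by -1.2 kcal/mol. Over 162 steps of the class, computed alike, that change has a median of -1.2 kcal/mol; its middle eight tenths run from -1.9 kcal/mol to -0.5 kcal/mol: this step lies inside that span. A next step of this class computed alike: its barrier at M06-2X/def2-TZVP plus the class's median, give or take 0.7 kcal/mol, is what to expect at ωB97M-V/def2-TZVP: it held in eight of ten or more of these steps. If nothing is added, this step's barrier at M06-2X/def2-TZVP is 1.2 kcal/mol off the one at ωB97M-V/def2-TZVP; the class's median added gives a sum of 83.2 kcal/mol, 0.0 kcal/mol away: within the allowance. The 162 steps counted include this step.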